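`CC(C)/[CH:2]=[S+:7]/[O-:8].CO/[CH:6]=[CH:9]/C`

The ring in which the bonds change has five atoms, C2, S7, O8, C9 and C6, and the drawing holds them all: `CC(C)/[CH:2]=[S+:7]/[O-:8].CO/[CH:6]=[CH:9]/C>>CO[C@@H:6]1[C@H:2](C(C)C)[S:7][O:8][C@H:9]1C`. As drawn, from left to right, this step is a 1,3-dipolar cycloaddition of a sulfine (a thiocarbonyl oxide) to an alkene. This sulfine has two forms, and this step starts from the one with the larger group on carbon across from the oxygen; its barrier and reaction energy count from that form alone. Partner A is `CC(C)/[CH:2]=[S+:7]/[O-:8]`, which bears C2, S7 and O8, and partner B is `C/[CH:9]=[CH:6]/OC`, which bears C6 and C9.

Read the structures atom by atom. C2 carries the isopropyl group and is double-bonded to S7, and S7 carries O8. C6 carries the methoxy group, C9 carries the methyl group, and a double bond joins the two. Two bonds form, C2-C6 and O8-C9. C2-S7 drops to a single bond, and so does C6-C9.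

What remains open? How long are the new contacts at the saddle point, how far have the bonds changed there, which partner gives electrons, and what does the climb cost? Is there even a stop on the way? In the calculation, the path has a single stage.

Start with the geometry. The saddle point has 2.12 Å for C2-C6 and 2.17 Å for O8-C9 at the transition state. In the finished ring the same atom pairs stand at a C2-C6 distance of 1.55 Å at the product end of the path and an O8-C9 distance of 1.43 Å.

A distance is one measure, but how much bond is actually there? The bond orders are of Wiberg's kind, in the IAO basis and the charges are IAO charges, at B3LYP-D3(BJ)/def2-SVP. The optimised structure has a C2-C6 bond order of 0.44 at the transition state and an O8-C9 bond order of 0.32. Beside these stand the bonds of the two starting molecules, with a C2-S7 bond order of 1.24, a C6-C9 bond order of 1.40 and an S7-O8 bond order of 1.12. Where does that place the structure between the two ends? On average the two forming bonds stand at 39% of their change in bond order, and this is an early transition state.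

Which partner gives electrons? Going by the charges, partner B has given up 0.17 e of charge at the transition state, and partner A has taken up 0.17 e of charge at the transition state. And the frontier orbitals? The gap from the HOMO of partner A to the LUMO of partner B at B3LYP-D3(BJ)/def2-SVP, 7.7 eV, is larger than the gap from the HOMO of partner B to the LUMO of partner A at B3LYP-D3(BJ)/def2-SVP, 4.1 eV.

Now the energy, and first its terms: energies are given in enthalpy at ωB97M-V/def2-TZVP//B3LYP-D3(BJ)/def2-SVP in the gas phase and a barrier is counted from the complex of the two partners, unless something else is named. How high is the climb? The calculation gives a 26.1 kcal/mol barrier above the complex of the two partners, in enthalpy at ωB97M-V/def2-TZVP//B3LYP-D3(BJ)/def2-SVP in the gas phase.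

What does it cost to bend each partner into shape? Here the electronic distortion energy of partner A at B3LYP-D3(BJ)/def2-SVP in the gas phase, 17.8 kcal/mol, is larger than that of partner B, 10.3 kcal/mol. What do the bent partners offer each other in return? The answer is an electronic interaction energy of -17.6 kcal/mol between the two distorted partners at the transition state at B3LYP-D3(BJ)/def2-SVP in the gas phase.

Where does the step end? The path closes with a -22.4 kcal/mol reaction energy between the minima at the two ends of the path, in enthalpy at ωB97M-V/def2-TZVP//B3LYP-D3(BJ)/def2-SVP in the gas phase.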